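Look at the drawn reactant, `COC(=O)O[C:5]1=[CH:3][CH:2]=[CH:6][C@H:7]1[SiH3:8]`, before anything else. It is a five-membered carbon ring. The silyl group sits on C7, a saturated ring carbon that also bears one hydrogen. C7 has two ring neighbours, and they differ. C6 carries a hydrogen and nothing else. C5 carries the oxygen of a methyl carbonate group. The remaining ring atoms, C2 and C3, each carry a hydrogen, and the double bonds are drawn at C5-C3 and C2-C6.

What, then, can silicon do? It can move to either neighbour of C7. On path 1 the change is `COC(=O)O[C:5]1=[CH:3][CH:2]=[CH:6][C@H:7]1[SiH3:8]>>COC(=O)O[C:5]1=[CH:7][C@H:6]([SiH3:8])[CH:2]=[CH:3]1`. Si8-C6 forms and Si8-C7 breaks. C7-C5 and C2-C3 rise to double bonds, and C6-C2 and C3-C5 drop to single bonds. On path 2 the change is `COC(=O)O[C:5]1=[CH:3][CH:2]=[CH:6][C@H:7]1[SiH3:8]>>COC(=O)O[C@:5]1([SiH3:8])[CH:3]=[CH:2][CH:6]=[CH:7]1`. Si8-C5 forms and Si8-C7 breaks. C7-C6 and C3-C2 rise to double bonds, and C5-C3 and C2-C6 drop to single bonds. The silicon bond that breaks is common to the two paths, and the new bond is where they part. The product of path 1, `COC(=O)O[C:5]1=[CH:7][C@H:6]([SiH3:8])[CH:2]=[CH:3]1`, keeps the carbonate oxygen on a doubly bonded carbon. The product of path 2, `COC(=O)O[C:5]1([SiH3:8])[CH:3]=[CH:2][CH:6]=[CH:7]1`, has the oxygen and the silyl group on one saturated carbon, C5.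

Which neighbour should receive silicon? The forecaster reasoned that path 1 would preserve the link between the carbonate oxygen and the diene. The forecaster argued that path 2 would cut the oxygen off from the diene. It reasoned that this loss would already be felt at the transition state of path 2. The forecaster expected that path 1 would have the lower barrier, and it guessed the margin as well.

The level is ωB97M-V/def2-TZVP//B3LYP-D3(BJ)/def2-SVP in the gas phase and the energies are given in electronic energy, unless something else is named; a barrier is counted from the reactant at its lowest located minimum. On the order of the two barriers, the blind forecast that path 1 would have the lower barrier holds: the barrier in electronic energy above the reactant at its lowest located minimum at ωB97M-V/def2-TZVP//B3LYP-D3(BJ)/def2-SVP in the gas phase on path 2, 14.6 kcal/mol, is higher than that on path 1, 13.5 kcal/mol. The blind forecast of 3.0 kcal/mol for the gap by which path 1 would lie below the other, both barriers taken in electronic energy above the reactant at its lowest located minimum at ωB97M-V/def2-TZVP//B3LYP-D3(BJ)/def2-SVP in the gas phase, came out 1.9 kcal/mol too large, which counts as a hit.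

What has to be known next is how far each path has moved at its transition state. The charges are IAO charges and the bond orders are of Wiberg's kind, in the IAO basis, at B3LYP-D3(BJ)/def2-SVP. The two forming and breaking bonds have made 50% of their change in bond order on average at the transition state of path 1, and at the transition state of path 1, Si8-C7 and Si8-C6 are about equally far along. Does path 2 look the same? The two forming and breaking bonds have made 55% of their change in bond order on average at the transition state of path 2, and Si8-C7 and Si8-C5 are about equally far along at the transition state of path 2. Where do the two saddle points stand between reactant and product? The transition state is central in both paths. Is one of them the more even in its bond changes? The synchronicity at the transition state of path 2, 0.97, and that at the transition state of path 1, 0.98, are about the same.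

With the shape of both saddle points in hand, the energies can be stated plainly. Path 1 is favoured over path 2, of the paths computed, and the barrier in electronic energy above the reactant at its lowest located minimum at ωB97M-V/def2-TZVP//B3LYP-D3(BJ)/def2-SVP in the gas phase of path 1 lies 1.1 kcal/mol below that of path 2.

What, if anything, sets the two transition states apart? Begin at silicon: the charge on Si8 at the transition state of path 2, 0.67 e, is more negative than that at the transition state of path 1, 0.70 e. And the two ring carbons of the changing silicon bonds? Path 1 shows a charge of -0.27 e on C7 at the transition state of path 1 and a charge of -0.24 e on C6. Path 2 shows a charge of -0.25 e on C7 at the transition state of path 2 and a charge of 0.08 e on C5.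

How do the two products compare with the reactant? The reaction energy in electronic energy between the separate, relaxed molecules of the two sides at ωB97M-V/def2-TZVP//B3LYP-D3(BJ)/def2-SVP in the gas phase on path 2, 6.7 kcal/mol, is higher than that on path 1, -0.7 kcal/mol.

One check remains for a careful reader: what does the functional of the geometry optimisation say about the two barriers? The barrier in electronic energy above the reactant at its lowest located minimum at B3LYP-D3(BJ)/def2-SVP in the gas phase on path 2, 16.5 kcal/mol, is higher than that on path 1, 15.1 kcal/mol.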